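In the drawn step `Clc1cc(Cl)cc(Cl)c1-n1c2c(c([nH]c(n2)[CH:2]=[CH2:6])=O)c(CC)n1.[C:1](F)(F)F>>[nH]1c(c2c(n(nc2CC)-c2c(Cl)cc(cc2Cl)Cl)nc1[CH:2][CH2:6][C:1](F)(F)F)=O`, C6 is a methylene end with two hydrogens, double-bonded to C2. C2 sits on a ring carbon flanked by two ring nitrogens. C1 carries three fluorines.

Which bonds change? C6-C1 forms, and C6-C2 drops to a single bond. In the product, C6 stands between C2 and C1. The step is an attack of a carbon radical at the unsubstituted end of a vinyl arene.

What should the structures promise? The forecaster reasoned that the radical would be highly electrophilic and very reactive. It reasoned that the developing radical at C2 would be delocalized into the ring. The forecaster judged the ethyl and trichlorophenyl groups too far from C6 to interfere. Trading a pi bond for a much stronger sigma bond should make the step strongly exothermic. The forecaster expected a very small intrinsic barrier. Lost soft motions at the saddle point should cost some free energy on top. A strongly exothermic step with a low barrier should have an early transition state, and the forming C6-C1 bond should remain long.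

How long is the forming bond at the transition state? The optimised structure has C6-C1 measuring 2.47 Å at the saddle. The guess of 2.40 Å for C6-C1 is 0.07 Å shorter than the calculated value.

And the bond between the two vinyl carbons? The computation shows C6-C2 measuring 1.33 Å at the path's reactant end, a C6-C2 distance of 1.34 Å in the transition state and a C6-C2 distance of 1.48 Å in the path's last minimum. The new bond shows C6-C1 at 1.52 Å at the product end of the path.

How large is the barrier? Here, numbers mean gas-phase free energy (low modes after Grimme, 298 K, 1 atm), counted from the complex of the two partners. OrbMol v2 (a neural network potential) supplied the coordinates and energies. The climb comes out as a 3.6 kcal/mol barrier. The blind guess of 3.0 kcal/mol for the barrier lies 0.6 kcal/mol under the calculated value. A single arrangement and conformer of the partners was followed, and a lower one is not ruled out.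

Where does the step finish? Its balance is a -39.3 kcal/mol reaction energy, from the first minimum to the last. The potential imitates ωB97M-V with def2-TZVPD.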